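Student: Which bonds change in `CCOC(=O)[C:2]1=[C:8](C(F)(F)F)[C@H:7]2CC[C@@H:6]1[C:4]2=[O:5]>>CCOC(=O)[C:2]1=[CH:6]CC[CH:7]=[C:8]1C(F)(F)F.[C-:4]#[O+:5]`, and what does the calculation say about its two sides?

Tutor: Two bonds have to break, C7-C4 and C6-C4. As drawn, from left to right, this step is a cheletropic loss of carbon monoxide from a cyclic ketone to a diene. Start with the left side. The reactant `CCOC(=O)[C:2]1=[C:8](C(F)(F)F)[C@H:7]2CC[C@@H:6]1[C:4]2=[O:5]` is a bicyclic ketone whose six-membered carbon ring carries a one-carbon bridge. That bridge is the carbonyl carbon C4, double-bonded to O5 and held by single bonds to C6 and C7, both drawn as stereocentres. The ring double bond lies between C2 and C8; C2 bears the ethyl ester group and C8 the trifluoromethyl group. On the right stand two molecules. One is the diene `CCOC(=O)[C:2]1=[CH:6]CC[CH:7]=[C:8]1C(F)(F)F`, and the other is carbon monoxide `[C-:4]#[O+:5]`, which holds C4 and O5. No pair of atoms gains a bond it lacked on the left; what is new on the product side lies in bonds already present. C7-C8 rises to a double bond and C2-C6 rises to a double bond, while C8-C2 drops to a single bond. C4-O5, drawn double in the ketone, is drawn triple in carbon monoxide, with a formal negative charge on C4 and a formal positive charge on O5. C2 and C8 are the inner carbons of the diene; C6 and C7 are its outer ends, each with one hydrogen.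

Everything here is at B3LYP-D3(BJ)/def2-SVP in the gas phase, the geometries and harmonic frequencies too; both reaction energies are taken between the separate, relaxed molecules of the two sides, the reactant side's energy being taken off the product side's; throughout this class one molecule becomes two. A correction of -3.9 kcal/mol leads from this step's reaction energy of 9.5 kcal/mol in electronic energy to 5.6 kcal/mol with zero-point energy. Splitting one molecule into two turns some vibrations into free motion; each vibration holds zero-point energy even at absolute zero, and the product side carries less of that energy. Over 8,144 computed steps of every class in which one molecule becomes two (up to 24 non-hydrogen atoms), the corrections have their median at -3.8 kcal/mol; -5.0 kcal/mol to -2.4 kcal/mol holds four in five; for any such step of a class not counted here: take 3.8 kcal/mol off its electronic reaction energy; margin 1.4 kcal/mol. Narrowed to this class (454 counted steps) the median correction is -4.1 kcal/mol and four in five fall between -4.3 kcal/mol and -3.8 kcal/mol; this step's own correction lies inside that range. With the class known, take 4.1 kcal/mol off a further step's electronic reaction energy to get the one with zero-point energy, with a margin of 0.3 kcal/mol, as far as that range reaches from the median; such a margin covers the correction alone and says nothing of how accurate either reaction energy is. On this step, by the count of molecules alone, 9.5 kcal/mol less 3.8 kcal/mol gives 5.7 kcal/mol, 0.1 kcal/mol from the computed 5.6 kcal/mol: inside the count's margin of 1.4 kcal/mol. With the class known, 9.5 kcal/mol less 4.1 kcal/mol comes to 5.4 kcal/mol, which leaves 0.2 kcal/mol to the computed 5.6 kcal/mol, inside the class's margin of 0.3 kcal/mol; on this step the rule by the count of molecules is the closer of the two.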